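The question is what exchanging the trifluoromethyl group for a trifluoroacetyl group does to the barrier of this ring closure with formaldehyde, and to its transition state.

The ketene is `[O:10]=[C:9]=[CH:4][C:8](=[O:1])C(F)(F)F` in the trifluoromethyl member and `[O:10]=[C:9]=[CH:4][C:8](=[O:1])C(=O)C(F)(F)F` in the trifluoroacetyl member, and it meets formaldehyde, `[CH2:3]=[O:7]`. In both, the varied group stands on C8. C8 forms no new bond itself, but it is bonded to O1, which forms O1-C3 to the formaldehyde carbon, and to C4, which is bonded to C9, the atom that forms C9-O7. The reaction as drawn for the trifluoromethyl member is `FC(F)(F)[C:8]([CH:4]=[C:9]=[O:10])=[O:1].[CH2:3]=[O:7]>>FC(F)(F)[C:8]1=[CH:4][C:9](=[O:10])[O:7][CH2:3][O:1]1`. Two bonds form, O1-C3 and C9-O7, while C8-C4 rises to a double bond and O1-C8, C4-C9 and C3-O7 drop to single bonds.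

The forecaster pictured O7 moving onto C9 and charge then flowing through C4 toward O1 and the group on C8. A trifluoromethyl group was thought to pull electrons only inductively. The forecaster argued that a trifluoroacetyl group would add a second carbonyl conjugated with C8 and, mistakenly, that it would share that charge over one more oxygen; C8 is the middle atom of the developing enolate, so a group there cannot take up the charge by resonance. From that mistaken premise the forecaster reasoned that such sharing should stabilise the transition state more than the separated molecules. The forecaster concluded that the trifluoroacetyl member should have the lower barrier by a definite gap.

What follows is electronic energy at ωB97M-V/def2-TZVP on geometries from B3LYP-D3(BJ)/def2-SVP in the gas phase wherever nothing else is named, with each barrier counted from the separated molecules. The blind forecast that the trifluoroacetyl member would have the lower barrier does not hold: the barrier in electronic energy above the separated molecules at ωB97M-V/def2-TZVP//B3LYP-D3(BJ)/def2-SVP in the gas phase for the trifluoroacetyl member, 3.4 kcal/mol, is higher than that for the trifluoromethyl member, 2.3 kcal/mol. On the size of the gap, the blind forecast of 2.0 kcal/mol for the gap by which the trifluoroacetyl member would lie below the other, both barriers taken in electronic energy above the separated molecules at ωB97M-V/def2-TZVP//B3LYP-D3(BJ)/def2-SVP in the gas phase, came out 3.1 kcal/mol too large. Counted across the change on C8, the barrier in electronic energy above the separated molecules at ωB97M-V/def2-TZVP//B3LYP-D3(BJ)/def2-SVP in the gas phase of the trifluoroacetyl member lies 1.1 kcal/mol above that of the trifluoromethyl member.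

Next come the transition states. The varied group stands on C8, and O1 is bonded to C8. The bond to ask about next is O1-C3. O1-C3 at the transition state of the trifluoromethyl member, 2.25 Å, is longer than that bond at the transition state of the trifluoroacetyl member, 2.21 Å. The bond at the other end of the closing ring is C9-O7. C9-O7 at the transition state of the trifluoromethyl member, 2.13 Å, is longer than that bond at the transition state of the trifluoroacetyl member, 2.09 Å. Inside each member the two forming bonds can also be set beside each other. C9-O7 at the transition state of the trifluoromethyl member, 2.13 Å, is shorter than O1-C3, 2.25 Å, and O1-C3 at the transition state of the trifluoroacetyl member, 2.21 Å, is longer than C9-O7, 2.09 Å.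

How far the bonds have come is the next question, and it needs bond orders. Bond orders are Wiberg bond orders in the IAO basis, at B3LYP-D3(BJ)/def2-SVP. The two members are about the same in the mean share of their change in bond order that the two forming bonds have made and the synchronicity, all at the transition state. On the position along the path, the transition state is early in both members.

The step ends at the product, `O=C1C=C(C(F)(F)F)OCO1` in the trifluoromethyl member and `O=C1C=C(C(=O)C(F)(F)F)OCO1` in the trifluoroacetyl member. The reaction energy in electronic energy between the separate, relaxed molecules of the two sides at ωB97M-V/def2-TZVP//B3LYP-D3(BJ)/def2-SVP in the gas phase for the trifluoroacetyl member, -32.6 kcal/mol, is higher than that for the trifluoromethyl member, -34.1 kcal/mol. Two further barrier values close the comparison. The barrier in electronic energy above the separated molecules at B3LYP-D3(BJ)/def2-SVP in the gas phase for the trifluoroacetyl member, -1.5 kcal/mol, is higher than that for the trifluoromethyl member, -3.1 kcal/mol.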